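How do I read this step from its structures, and what barrier should I allow for a step like it?

Take the reaction as drawn: `C[S@:4](=[O:5])[CH2:1][CH2:7]CCl>>C[S:4][OH:5].ClC[CH:7]=[CH2:1]`. The step drawn here, read from left to right, is a sulfoxide syn elimination.

Begin with the groups around the reacting atoms. The reactant is a single molecule, a sulfoxide whose sulfur S4 carries three groups as drawn: an unlabelled methyl group, the oxygen O5 by a double bond, and a chloropropyl chain through its methylene carbon C1. The configuration at S4 is drawn as defined. C1 has S4 on one side and C7 on the other. C7 is a second methylene carbon: one of its two hydrogens is named H7, and its remaining group is a chloromethyl group. The chlorine stands on the carbon next to C7, and no bond at that carbon changes. The methyl group on S4 also stays as drawn.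

Now trace the reacting atoms along the molecule: O5 on S4, S4 on C1, C1 on C7, H7 on C7. O5 stands at one end of this chain and H7 at the other, and these two atoms become bonded. The H7-O5 bond forms. The H7-C7 bond breaks. The C1-S4 bond breaks. The C7-C1 bond rises to a double bond, and the S4-O5 bond drops to a single bond.

One molecule gives two. In methanesulfenic acid, `C[S:4][OH:5]`, S4 now bears the methyl group and O5, and O5 bears the former H7. In allyl chloride, `[CH2:1]=[CH:7]CCl`, the new double bond joins C7 and C1: C1 is a terminal methylene end, and C7 bears one hydrogen and the chloromethyl group.

Counted from the reactant at its lowest located minimum: electronic energies, gas phase, geometries from B3LYP-D3(BJ)/def2-SVP throughout. The barrier of this step: 34.1 kcal/mol at M06-2X/def2-TZVP; 35.8 kcal/mol at ωB97M-V/def2-TZVP; the move, +1.7 kcal/mol. Eight of ten of the 48 steps of its class computed alike show a move between +1.1 kcal/mol and +1.8 kcal/mol, with a median of +1.6 kcal/mol: this step lies inside that span. A next step of this class computed alike: its barrier at M06-2X/def2-TZVP plus the class's median, give or take 0.5 kcal/mol, is what to expect at ωB97M-V/def2-TZVP: it held in eight of ten or more of these steps. On this step itself 34.1 kcal/mol with the median added gives 35.7 kcal/mol, 0.1 kcal/mol from the 35.8 kcal/mol at ωB97M-V/def2-TZVP: within that allowance; taken as it is, the barrier at M06-2X/def2-TZVP misses that at ωB97M-V/def2-TZVP by 1.7 kcal/mol; this step is itself among the 48 steps counted.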